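Both reactions begin with the same diene, `CO[C:2]1=[CH:5][CH:7]=[CH:3]C1`, whose five-membered ring carries a methoxy group on C2, and both bring to it the carbonyl group of an aldehyde. The oxazol-2-yl case, drawn with its labels, is `CO[C:2]1=[CH:5][CH:7]=[CH:3]C1.c1coc([CH:8]=[O:6])n1>>CO[C@@:2]12C[C@@H:3]([CH:7]=[CH:5]1)[C@H:8](c1ncco1)[O:6]2`. The difluoromethyl case has the same labelled atoms, and the same two bonds form in it: C3-C8 and C2-O6. C7-C5 rises to a double bond. C3-C7 drops to a single bond, as do C5-C2 and C8-O6. The calculated transition state of each member is exo, with its reacting atoms forming a ring of six atoms.

The one change is the group on C8 of the aldehyde, which is `[O:6]=[CH:8]c1ncco1` in one member and `[O:6]=[CH:8]C(F)F` in the other. C8 gains a bond, and the varied group therefore stands directly on a reacting atom. How high is the barrier with each group? Does the change reach C3-C8, the new bond at the atom that carries the group? Does it reach C2-O6, one atom further around the forming ring?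

Unless something else is named, an energy here is an electronic energy at ωB97M-V/def2-TZVP on geometries from B3LYP-D3(BJ)/def2-SVP in the gas phase and a barrier is counted from the separated molecules. In the calculation, from the difluoromethyl member to the oxazol-2-yl member the barrier in electronic energy above the separated molecules at ωB97M-V/def2-TZVP//B3LYP-D3(BJ)/def2-SVP in the gas phase goes up by 2.3 kcal/mol, from 8.0 kcal/mol to 10.3 kcal/mol.

Now the two transition states, beginning at the varied carbon. The bond orders are of Wiberg's kind, in the IAO basis and the charges are IAO charges, at B3LYP-D3(BJ)/def2-SVP. The group sits on C8, and the new bond there is C3-C8. Its progress and the charges on the four atoms of the two new bonds can be set beside each other across the pair: the two members are about the same in the share of its change in bond order that C3-C8 has made, the charge on C3, the charge on C2, the charge on C8 and the charge on O6, all at the transition state.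

The carbonyl oxygen O6 is the next place to look, where C2-O6 closes onto the carbon bearing the methoxy group. How far has that bond come? The share of its change in bond order that C2-O6 has made at the transition state of the difluoromethyl member, 21%, is smaller than that at the transition state of the oxazol-2-yl member, 30%. Each transition state can also be read on its own, with one new bond set against the other: C3-C8 is further along than C2-O6 at the transition state of the difluoromethyl member, and at the transition state of the oxazol-2-yl member, C2-O6 is less advanced than C3-C8.

Where does each reaction end? The oxazol-2-yl member gives `CO[C@:2]12[CH:5]=[CH:7][C@H:3](C1)[C@H:8](c1ncco1)[O:6]2` and the difluoromethyl member gives `CO[C@@:2]12[CH:5]=[CH:7][C@@H:3](C1)[C@@H:8](C(F)F)[O:6]2`. Both products keep the methoxy group on C2, now bonded to O6, and the varied group on C8, now bonded to C3. For the two ends of the path, the reaction energy in electronic energy between the separate, relaxed molecules of the two sides at ωB97M-V/def2-TZVP//B3LYP-D3(BJ)/def2-SVP in the gas phase for the difluoromethyl member, -20.9 kcal/mol, is lower than that for the oxazol-2-yl member, -15.7 kcal/mol.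

A second pair of barriers stands beside the one given above: the barrier in electronic energy above the separated molecules at B3LYP-D3(BJ)/def2-SVP in the gas phase for the oxazol-2-yl member, 7.3 kcal/mol, is higher than that for the difluoromethyl member, 3.9 kcal/mol.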